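The step as drawn is `C[CH2:3][OH:1].N#Cc1cccc(C[CH:4]=[O:7])c1>>C[CH:3]=[O:1].N#Cc1cccc(C[CH2:4][OH:7])c1`. On the left, C3 carries a methyl group, the hydroxyl oxygen O1 and the hydrogen H3. C4 is an aldehyde carbon bonded to O7 and to a methylene group, and that methylene group leads to a benzene ring bearing a cyano group. The H3-C3 and O1-H1 bonds break, and the H3-C4 and H1-O7 bonds form. C3-O1 gains double-bond character, and C4-O7 drops to a single bond. The step drawn here, read from left to right, is an uncatalysed transfer of two hydrogens from an alcohol to a carbonyl group.

The forecaster pictured both hydrogens moving in one cyclic arrangement with nothing charged along the way. It reasoned that the two sides were very alike, with a primary alcohol and a primary aldehyde on each. It thought that a methyl group would stabilise a neighbouring carbonyl about as well as the substituted benzylic carbon. The forecaster argued that the cyano group would slightly disfavour the carbonyl on its own side. The step was therefore expected to be close to thermoneutral and slightly downhill. With no metal or acid to polarise the carbonyl, the transfer should be a hard process. The forecaster reasoned that the hydroxyl hydrogen would have to cross a poorly preorganised oxygen-oxygen distance. It judged that the cyano group would give C4 only slight help.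

What follows is electronic energy at ωB97M-V/def2-TZVP on geometries from B3LYP-D3(BJ)/def2-SVP in the gas phase, with each barrier counted from the separated molecules, wherever nothing else is named. The calculation finds a barrier of 26.6 kcal/mol at ωB97M-V/def2-TZVP//B3LYP-D3(BJ)/def2-SVP in the gas phase, in electronic energy, above the separated molecules. The blind forecast of 44.0 kcal/mol for the barrier in electronic energy above the separated molecules at ωB97M-V/def2-TZVP//B3LYP-D3(BJ)/def2-SVP in the gas phase proved 17.4 kcal/mol too high.

With zero-point energy, the same saddle point carries a barrier of 23.9 kcal/mol at ωB97M-V/def2-TZVP//B3LYP-D3(BJ)/def2-SVP in the gas phase, in electronic energy with zero-point energy, above the separated molecules. The enthalpy scale has a barrier of 23.1 kcal/mol at ωB97M-V/def2-TZVP//B3LYP-D3(BJ)/def2-SVP in the gas phase, in enthalpy, above the separated molecules. Free energy gives a barrier of 36.3 kcal/mol at ωB97M-V/def2-TZVP//B3LYP-D3(BJ)/def2-SVP in the gas phase, in free energy (harmonic, 1 atm), above the separated molecules. In the treatment of low modes after Grimme, each vibration's entropy lies between that of a harmonic oscillator and that of a free rotor, the softer the vibration the closer to the rotor, while zero-point energy and enthalpy stay harmonic. That treatment yields a barrier of 37.0 kcal/mol at ωB97M-V/def2-TZVP//B3LYP-D3(BJ)/def2-SVP in the gas phase, in free energy (low modes after Grimme, 1 atm), above the separated molecules. A change of standard state gives a barrier of 34.4 kcal/mol at ωB97M-V/def2-TZVP//B3LYP-D3(BJ)/def2-SVP in the gas phase, in free energy (harmonic, 1 M), above the separated molecules. The two changes combined give a barrier of 35.1 kcal/mol at ωB97M-V/def2-TZVP//B3LYP-D3(BJ)/def2-SVP in the gas phase, in free energy (low modes after Grimme, 1 M), above the separated molecules.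

The electronic method is the next thing to vary. Keeping the structures of the saddle point and of the minima on both sides as B3LYP-D3(BJ)/def2-SVP gave them, the barrier in electronic energy above the separated molecules in the gas phase is 18.1 kcal/mol at B3LYP-D3(BJ)/def2-SVP, 26.0 kcal/mol at M06-2X/6-311+G(d,p), 15.7 kcal/mol at PBE0-D3(BJ)/def2-SVP and 26.6 kcal/mol at ωB97M-V/def2-TZVP. Taking the method of the geometries as the reference, from B3LYP-D3(BJ)/def2-SVP to M06-2X/6-311+G(d,p)//B3LYP-D3(BJ)/def2-SVP the barrier, counted from the separated molecules, rises by 7.9 kcal/mol; both barriers are in electronic energy in the gas phase. In the same comparison, from B3LYP-D3(BJ)/def2-SVP to PBE0-D3(BJ)/def2-SVP//B3LYP-D3(BJ)/def2-SVP the barrier, counted from the separated molecules, falls by 2.4 kcal/mol; both barriers are in electronic energy in the gas phase.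

Continuum solvent comes last. At B3LYP-D3(BJ)/def2-SVP, in electronic energy, a conductor-like polarizable continuum model of acetonitrile in place of the gas phase raises the barrier, counted from the separated molecules, by 1.8 kcal/mol. For the other model of that solvent, at B3LYP-D3(BJ)/def2-SVP, in electronic energy, the SMD (solvation model based on density) continuum model of acetonitrile in place of the gas phase moves the barrier, counted from the separated molecules, by 1.0 kcal/mol: the two values count as about the same. Moving to the second solvent, at B3LYP-D3(BJ)/def2-SVP, in electronic energy, a conductor-like polarizable continuum model of toluene in place of the gas phase raises the barrier, counted from the separated molecules, by 1.1 kcal/mol. For its other model, at B3LYP-D3(BJ)/def2-SVP, in electronic energy, the SMD (solvation model based on density) continuum model of toluene in place of the gas phase moves the barrier, counted from the separated molecules, by 0.7 kcal/mol: the two values count as about the same.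

The path closes on a -1.4 kcal/mol reaction energy at ωB97M-V/def2-TZVP//B3LYP-D3(BJ)/def2-SVP in the gas phase, in electronic energy, between the minima at the two ends of the path. The same path also has a -0.6 kcal/mol reaction energy at B3LYP-D3(BJ)/def2-SVP in the gas phase, in electronic energy, between the minima at the two ends of the path. The separated molecules give a -2.8 kcal/mol reaction energy at ωB97M-V/def2-TZVP//B3LYP-D3(BJ)/def2-SVP in the gas phase, in electronic energy, between the separate, relaxed molecules of the two sides. The blind forecast of -2.0 kcal/mol for the reaction energy in electronic energy between the separate, relaxed molecules of the two sides at ωB97M-V/def2-TZVP//B3LYP-D3(BJ)/def2-SVP in the gas phase proved 0.8 kcal/mol too high, which counts as a hit.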